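Which way round does the diazo compound `CCC(C)=[N+]=[N-]` add to the alkyne `C#CC1CC1`, and what separates the two ways?

Good question. Both paths begin from exactly these two molecules, and what differs between them is which end of one meets which end of the other. Let us read the ends off the drawings. In `CC[C:3](C)=[N+:7]=[N-:2]`, C3 carries a methyl and an ethyl group and is double-bonded to N7, which in turn is double-bonded to the terminal atom N2. N7 bears the formal positive charge and N2 the formal negative charge. In `C1CC1[C:4]#[CH:6]`, C4 carries the cyclopropyl ring and is triple-bonded to C6, which carries a hydrogen. The diazo compound reacts through C3 and N2, the alkyne through C4 and C6, and two new bonds form in either case.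

There are exactly two ways to pair those ends. On the substituted carbon at nitrogen path, C3-C6 forms and N2-C4 forms: `CC[C:3](C)=[N+:7]=[N-:2].C1CC1[C:4]#[CH:6]>>CC[C@@:3]1(C)[N:7]=[N:2][C:4](C2CC2)=[CH:6]1`. On the substituted carbon at carbon path, C3-C4 forms and N2-C6 forms: `CC[C:3](C)=[N+:7]=[N-:2].C1CC1[C:4]#[CH:6]>>CC[C@:3]1(C)[N:7]=[N:2][CH:6]=[C:4]1C1CC1`.

Each pairing closes a ring of five atoms, built from C3, N7, N2, C4 and C6. In either product C3-N7, drawn double in the diazo compound, stands as a single bond, and C4-C6, drawn triple in the alkyne, stands as a double bond. The products differ in where the cyclopropyl ring ends up. In `CC[C@:3]1(C)[CH:6]=[C:4](C2CC2)[N:2]=[N:7]1`, C4 with its cyclopropyl ring is bonded to N2, and C6 is bonded to C3. In `CC[C@:3]1(C)[N:7]=[N:2][CH:6]=[C:4]1C1CC1`, C4 with its cyclopropyl ring is bonded to C3, and C6 is bonded to N2, with the carbon bearing the cyclopropyl group standing beside the carbon bearing methyl and ethyl.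

Three things are open, then. How far have the new bonds come at each transition state? How high is each barrier? What sets the two transition states apart?

For the progress of a bond, by bond order is meant the Wiberg bond order in the IAO basis, at B3LYP-D3(BJ)/def2-SVP. Take the substituted carbon at nitrogen path. Its transition state has the reacting atoms in a ring of five atoms. In the calculation, C3-C6 stands at 28% of its change in bond order at the transition state of the substituted carbon at nitrogen path, and N2-C4 stands at 20% of its change in bond order. Now the other pairing, where C3 meets C4 and N2 meets C6. Here too the reacting atoms form a ring of five atoms at the transition state. C3-C4 stands at 27% of its change in bond order at the transition state of the substituted carbon at carbon path, and N2-C6 stands at 24% of its change in bond order.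

Next, the heights. Both paths start from the same pair of molecules, and that shared start lets their barriers stand side by side. What follows is electronic energy at ωB97M-V/def2-TZVP on geometries from B3LYP-D3(BJ)/def2-SVP in the gas phase wherever nothing else is named, with each barrier counted from the separated molecules. Side by side, going from the substituted carbon at carbon path to the substituted carbon at nitrogen path lowers the barrier in electronic energy above the separated molecules at ωB97M-V/def2-TZVP//B3LYP-D3(BJ)/def2-SVP in the gas phase by 2.0 kcal/mol, from 13.7 kcal/mol to 11.7 kcal/mol. With those two barriers in hand, the substituted carbon at nitrogen path is favoured over the substituted carbon at carbon path, of the paths computed.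

What, then, sets the transition states apart? One question is where each stands along its path, and here the transition state is early in both paths. Put as a single figure for the two new bonds of each path, the mean share of their change in bond order that the two forming bonds have made at the transition state of the substituted carbon at carbon path, 26%, and that at the transition state of the substituted carbon at nitrogen path, 24%, are about the same. How evenly do the two new bonds share that progress? The synchronicity at the transition state of the substituted carbon at nitrogen path, 0.83, is smaller than that at the transition state of the substituted carbon at carbon path, 0.92.

And what of the products themselves, once each ring has closed? The reaction energy in electronic energy between the separate, relaxed molecules of the two sides at ωB97M-V/def2-TZVP//B3LYP-D3(BJ)/def2-SVP in the gas phase on the substituted carbon at carbon path, -60.6 kcal/mol, and that on the substituted carbon at nitrogen path, -60.1 kcal/mol, are about the same.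

Set beside the gap between the barriers, the barrier in electronic energy above the separated molecules at B3LYP-D3(BJ)/def2-SVP in the gas phase on the substituted carbon at carbon path, 10.8 kcal/mol, is higher than that on the substituted carbon at nitrogen path, 8.9 kcal/mol.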